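The question is how high the barrier of the step `N#CC[N:4]=[N+:2]=[N-:9].FC(F)C[C:5]#[CH:8]>>N#CC[n:4]1[n:2][n:9][cH:8][c:5]1CC(F)F` is, and what the number depends on.

The ring of atoms in which the bonds change has five members: N4, N2 and N9 from the azide `N#CC[N:4]=[N+:2]=[N-:9]`, with C5 and C8 from the alkyne `[CH:8]#[C:5]CC(F)F`. N4 carries the methylene group that bears the cyano group. C5 carries the methylene group next to the carbon with the two fluorine atoms, and C8 carries a hydrogen atom. The two new bonds are N4-C5 and N9-C8. The ring that they close stands in the product `N#CC[n:4]1[n:2][n:9][cH:8][c:5]1CC(F)F`, and the three bonds N4-N2, N2-N9 and C5-C8 all lie inside it. As drawn, from left to right, this step is a 1,3-dipolar cycloaddition of an azide to an alkyne.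

How high is the saddle point above the two separated molecules? Does that height stay put when the kind of energy changes? And how does it respond to a change of level on the same geometries?

To put a number on the height, unless the sentence names something else, read every energy as electronic energy at ωB97M-V/def2-TZVP on geometries from B3LYP-D3(BJ)/def2-SVP in the gas phase and every barrier as measured from the separated molecules. The calculation places the saddle point at a barrier of 18.4 kcal/mol above the separated molecules, in electronic energy at ωB97M-V/def2-TZVP//B3LYP-D3(BJ)/def2-SVP in the gas phase.

Now the kinds of energy, one after the other. Zero-point energy is the vibrational energy that a molecule keeps even in its lowest state. With this term the step has a barrier of 19.3 kcal/mol above the separated molecules, in electronic energy with zero-point energy at ωB97M-V/def2-TZVP//B3LYP-D3(BJ)/def2-SVP in the gas phase. Enthalpy brings a barrier of 18.9 kcal/mol above the separated molecules, in enthalpy at ωB97M-V/def2-TZVP//B3LYP-D3(BJ)/def2-SVP in the gas phase. The next kind gives a barrier of 31.5 kcal/mol above the separated molecules, in free energy (harmonic, 1 atm) at ωB97M-V/def2-TZVP//B3LYP-D3(BJ)/def2-SVP in the gas phase. A different treatment of the low modes leads to a barrier of 32.6 kcal/mol above the separated molecules, in free energy (low modes after Grimme, 1 atm) at ωB97M-V/def2-TZVP//B3LYP-D3(BJ)/def2-SVP in the gas phase. The choice of standard state is the remaining setting, and it leads to a barrier of 29.6 kcal/mol above the separated molecules, in free energy (harmonic, 1 M) at ωB97M-V/def2-TZVP//B3LYP-D3(BJ)/def2-SVP in the gas phase. With both settings changed, the step has a barrier of 30.7 kcal/mol above the separated molecules, in free energy (low modes after Grimme, 1 M) at ωB97M-V/def2-TZVP//B3LYP-D3(BJ)/def2-SVP in the gas phase.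

What happens when the geometries stay and the level of the energy calculation is exchanged? The barrier in electronic energy above the separated molecules in the gas phase, always with the saddle point and the minima on both sides as optimised at B3LYP-D3(BJ)/def2-SVP, comes to 11.2 kcal/mol at B3LYP-D3(BJ)/def2-SVP, 16.4 kcal/mol at B3LYP-D3(BJ)/def2-TZVP, 15.9 kcal/mol at PBE0-D3(BJ)/def2-TZVP, 20.6 kcal/mol at ωB97X-D/def2-TZVP and 18.4 kcal/mol at ωB97M-V/def2-TZVP.

Each of these values can also be read against the level that optimised the geometries. For the first comparison, with B3LYP-D3(BJ)/def2-SVP as the reference, B3LYP-D3(BJ)/def2-TZVP//B3LYP-D3(BJ)/def2-SVP gives a barrier, counted from the separated molecules, that is 5.2 kcal/mol higher, in electronic energy in the gas phase. The second comparison brings in another functional: with B3LYP-D3(BJ)/def2-SVP as the reference, PBE0-D3(BJ)/def2-TZVP//B3LYP-D3(BJ)/def2-SVP gives a barrier, counted from the separated molecules, that is 4.7 kcal/mol higher, in electronic energy in the gas phase. The third is of the same kind: with B3LYP-D3(BJ)/def2-SVP as the reference, ωB97X-D/def2-TZVP//B3LYP-D3(BJ)/def2-SVP gives a barrier, counted from the separated molecules, that is 9.4 kcal/mol higher, in electronic energy in the gas phase.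

Where does the step lead once the ring has closed?

The step has a reaction energy that comes to -69.8 kcal/mol between the minima at the two ends of the path, in electronic energy at ωB97M-V/def2-TZVP//B3LYP-D3(BJ)/def2-SVP in the gas phase.

The path shows a reaction energy that comes to -68.9 kcal/mol between the minima at the two ends of the path, in electronic energy at B3LYP-D3(BJ)/def2-SVP in the gas phase.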